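The question is which bonds change in the step `C[C:9]1=[C:2](C(F)(F)F)[C@@:1]2(Cl)[C:3](=O)[O:11][C@@H:6]1[CH:8]=[CH:10]2>>O=[C:3]=[O:11].C[c:9]1[cH:6][cH:8][cH:10][c:1](Cl)[c:2]1C(F)(F)F`, and what two calculations on one set of geometries give for its barrier. Two bonds have to break, C1-C3 and C6-O11, and no bond has to form between atoms that are still unconnected in the reactant. The step drawn here, read from left to right, is a retro-Diels-Alder loss of carbon dioxide from the bicyclic adduct of a 2-pyrone and an alkyne. The reactant `C[C:9]1=[C:2](C(F)(F)F)[C@:1]2(Cl)[CH:10]=[CH:8][C@H:6]1[O:11][C:3]2=O` is a cage with two bridgehead atoms, C1 and C6, joined by three bridges of two atoms each. One bridge is the double bond C2-C9: C2 stands on C1 and bears the trifluoromethyl group, while C9 stands on C6 and bears a methyl group. The second bridge is the double bond C10-C8, with C10 on C1 and C8 on C6, and each of these two carbons bears one hydrogen. The third bridge is the ester link, with the carbonyl carbon C3 on C1 and the ring oxygen O11 on C6. Bridgehead C1 bears chlorine and bridgehead C6 bears hydrogen. Breaking C1-C3 and C6-O11 releases the ester bridge as carbon dioxide, `O=[C:3]=[O:11]`, in which O11-C3 rises to a double bond and C3 bears two oxygens and nothing else. The six carbons left behind form the new benzene ring of `C[c:9]1[cH:6][cH:8][cH:10][c:1](Cl)[c:2]1C(F)(F)F`, where C1 has chlorine as its one substituent and C6 has hydrogen. Gas phase, electronic energies, barriers from the reactant at its lowest located minimum; the geometries come from B3LYP-D3(BJ)/def2-SVP. At M06-2X/def2-TZVP this step's barrier is 21.2 kcal/mol, at ωB97M-V/def2-TZVP 21.4 kcal/mol: a move by +0.2 kcal/mol. In its class, 357 steps computed alike, the same change comes to -0.4 kcal/mol in the median and to between -0.7 kcal/mol and -0.1 kcal/mol in eight of ten: this step lies over the upper end of that span. With the median of the class added, the barrier at M06-2X/def2-TZVP met the one at ωB97M-V/def2-TZVP within 0.3 kcal/mol in eight of ten or more of the counted steps; the same sum and allowance serve for a next step computed alike. Taken as it is, this step's barrier at M06-2X/def2-TZVP misses the one at ωB97M-V/def2-TZVP by 0.2 kcal/mol; with the median added it reads 20.8 kcal/mol and misses by 0.6 kcal/mol: outside the allowance; for this one step adding the median widens the miss. This step belongs to the 357 steps counted.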